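Start with the groups around the reacting atoms in `COC[CH2:1][C:5](=[O:6])[N-:7][N+:4](C)(C)C>>COC[CH2:1][N:7]=[C:5]=[O:6].C[N:4](C)C`. C5 is a carbonyl carbon, double-bonded to O6 and single-bonded to C1 and to N7. N7 carries a formal negative charge and is bonded to N4, which bears three methyl groups and a formal positive charge, so the two charges stand on neighbouring atoms. C1 is a methylene carbon. Its other neighbour is a second methylene, and that one bears a methoxy group.

What has to change between the two sides? In the product `COC[CH2:1][N:7]=[C:5]=[O:6]`, C1 sits on N7, and C5 stands between N7 and O6 with a double bond to each. The amine `C[N:4](C)C` has gone off as a neutral molecule. That makes one new bond and two broken ones: C1-N7 forms, C1-C5 breaks and N7-N4 breaks. C5-N7 rises to a double bond.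

As drawn, from left to right, this step is a Curtius-type rearrangement of an N-acyl aminimide, the carbon group passing from the acyl carbon to nitrogen as the tertiary amine leaves.

Where do the structures come from? The saddle point and the minima on both sides were optimised at B3LYP-D3(BJ)/def2-SVP, and every other level is a single point on those geometries. Two questions are open. How high is the barrier at each level? And what reaction energy does each level give?

The setting, unless another is named: electronic energy, B3LYP-D3(BJ)/def2-SVP, the gas phase, with a barrier measured from the reactant at its lowest located minimum.

Passing from `COCCC(=O)[N-][N+](C)(C)C` to the saddle point costs a barrier of 35.8 kcal/mol in electronic energy above the reactant at its lowest located minimum at B3LYP-D3(BJ)/def2-SVP in the gas phase. Keeping that functional and turning to another basis set, the same structures carry a barrier of 32.2 kcal/mol in electronic energy above the reactant at its lowest located minimum at B3LYP-D3(BJ)/def2-TZVP//B3LYP-D3(BJ)/def2-SVP in the gas phase. Next comes a barrier of 31.2 kcal/mol in electronic energy above the reactant at its lowest located minimum at B3LYP/6-31G(d)//B3LYP-D3(BJ)/def2-SVP in the gas phase. Turning to another functional, the saddle point stands at a barrier of 40.0 kcal/mol in electronic energy above the reactant at its lowest located minimum at M06-2X/def2-TZVP//B3LYP-D3(BJ)/def2-SVP in the gas phase. A further functional gives a barrier of 41.9 kcal/mol in electronic energy above the reactant at its lowest located minimum at ωB97X-D/def2-SVP//B3LYP-D3(BJ)/def2-SVP in the gas phase.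

Now the balance between the two sides of the step. The geometry's own level has a reaction energy that comes to -18.4 kcal/mol in electronic energy between the separate, relaxed molecules of the two sides at B3LYP-D3(BJ)/def2-SVP in the gas phase. With the other basis set the step shows a reaction energy that comes to -20.5 kcal/mol in electronic energy between the separate, relaxed molecules of the two sides at B3LYP-D3(BJ)/def2-TZVP//B3LYP-D3(BJ)/def2-SVP in the gas phase. Next stands a reaction energy that comes to -23.9 kcal/mol in electronic energy between the separate, relaxed molecules of the two sides at B3LYP/6-31G(d)//B3LYP-D3(BJ)/def2-SVP in the gas phase. Then comes a reaction energy that comes to -16.6 kcal/mol in electronic energy between the separate, relaxed molecules of the two sides at M06-2X/def2-TZVP//B3LYP-D3(BJ)/def2-SVP in the gas phase. The last level in the sequence gives a reaction energy that comes to -17.6 kcal/mol in electronic energy between the separate, relaxed molecules of the two sides at ωB97X-D/def2-SVP//B3LYP-D3(BJ)/def2-SVP in the gas phase.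

How far does each barrier stand from the one at the geometry's own level? Take the levels in the same sequence. Set against B3LYP-D3(BJ)/def2-SVP, B3LYP-D3(BJ)/def2-TZVP//B3LYP-D3(BJ)/def2-SVP lowers the barrier, counted from the reactant at its lowest located minimum, by 3.6 kcal/mol; both barriers are in electronic energy in the gas phase. Next, set against B3LYP-D3(BJ)/def2-SVP, B3LYP/6-31G(d)//B3LYP-D3(BJ)/def2-SVP lowers the barrier, counted from the reactant at its lowest located minimum, by 4.6 kcal/mol; both barriers are in electronic energy in the gas phase. With the second functional, set against B3LYP-D3(BJ)/def2-SVP, M06-2X/def2-TZVP//B3LYP-D3(BJ)/def2-SVP raises the barrier, counted from the reactant at its lowest located minimum, by 4.2 kcal/mol; both barriers are in electronic energy in the gas phase. Finally, set against B3LYP-D3(BJ)/def2-SVP, ωB97X-D/def2-SVP//B3LYP-D3(BJ)/def2-SVP raises the barrier, counted from the reactant at its lowest located minimum, by 6.1 kcal/mol; both barriers are in electronic energy in the gas phase.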